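I read the step as drawn: `C[C:6](C)=[S+:7][O-:2].C[C:1]#[C:5]C(F)F>>C[C:6]1(C)[S:7][O:2][C:5](C(F)F)=[C:1]1C`. Two methyl groups sit on C6. C6 is double-bonded to S7, S7 carries the positive charge, and O2, bonded to S7, carries the negative charge. In the alkyne, a triple bond joins C1 and C5. C1 bears a methyl group. C5 bears the difluoromethyl group.

Now I pair the atoms off from the product. C6 meets C1. O2 meets C5. Two bonds form, C6-C1 and O2-C5. C6-S7 drops to a single bond. C1-C5 drops to a double bond. The product is a ring of five atoms, with the difluoromethyl group on C5, next to O2, and two methyl groups on C6. As drawn, from left to right, this step is a 1,3-dipolar cycloaddition of a sulfine (a thiocarbonyl oxide) to an alkyne. At the saddle point the reacting atoms form a ring of five atoms.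

Now I need energies, and I fix where the structures come from. The saddle point and the minima on both sides were optimised at B3LYP-D3(BJ)/def2-SVP. I keep those geometries, and every other level is a single point on them. The level is B3LYP-D3(BJ)/def2-SVP in the gas phase and the energies are given in electronic energy, unless something else is named; a barrier is counted from the complex of the two partners. What does each of the other levels do to the barrier of this step? How high does the barrier stand at each level? And what is the reaction energy at each?

I take the shifts one at a time. In electronic energy in the gas phase, the change from B3LYP-D3(BJ)/def2-SVP to M06-2X/6-311+G(d,p)//B3LYP-D3(BJ)/def2-SVP raises the barrier, counted from the complex of the two partners, by 2.3 kcal/mol. Then the next one. In electronic energy in the gas phase, the change from B3LYP-D3(BJ)/def2-SVP to M06-2X/def2-TZVP//B3LYP-D3(BJ)/def2-SVP raises the barrier, counted from the complex of the two partners, by 6.9 kcal/mol.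

With both shifts in hand, I write down the barriers themselves, in the same order. In the calculation, the barrier in electronic energy above the complex of the two partners in the gas phase, always with the saddle point and the minima on both sides as optimised at B3LYP-D3(BJ)/def2-SVP, comes to 23.8 kcal/mol at B3LYP-D3(BJ)/def2-SVP, 26.1 kcal/mol at M06-2X/6-311+G(d,p) and 30.7 kcal/mol at M06-2X/def2-TZVP.

The other end of the path remains: the ring product. The calculation gives a reaction energy in electronic energy between the minima at the two ends of the path at B3LYP-D3(BJ)/def2-SVP in the gas phase that comes to -47.9 kcal/mol. Next comes a reaction energy in electronic energy between the minima at the two ends of the path at M06-2X/6-311+G(d,p)//B3LYP-D3(BJ)/def2-SVP in the gas phase that comes to -48.7 kcal/mol. I close the list with a reaction energy in electronic energy between the minima at the two ends of the path at M06-2X/def2-TZVP//B3LYP-D3(BJ)/def2-SVP in the gas phase that comes to -39.5 kcal/mol.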